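`COc1cc(C(C)C)c([C:5](CSc2ncccn2)=[O:4])cc1C.[RuH:6]<-1<-2<-3<-4<-56(<-[NH:3](C)CC[O]6)<-[cH]6[cH]1[cH]2[cH]5[cH]4[cH]63`

The benzene ring on Ru6, the chelate ring closed by N3 and the alkoxide oxygen, and the aryl ring and pyrimidinyl sulfide of the ketone all stay in place on both sides of the step: `COc1cc(C(C)C)c([C:5](CSc2ncccn2)=[O:4])cc1C.[RuH:6]<-1<-2<-3<-4<-56(<-[NH:3](C)CC[O]6)<-[cH]6[cH]1[cH]2[cH]5[cH]4[cH]63>>COc1cc(C(C)C)c([C@@H:5](CSc2ncccn2)[OH:4])cc1C.[Ru:6]<-1<-2<-3<-4<-56([O]CC[N:3]6C)<-[cH]6[cH]1[cH]5[cH]4[cH]3[cH]26`. An arrow in the drawing shows a ligand atom that lends electrons to the metal, and arrows from neighbouring carbons stand together for one side-on hold. In the starting complex Ru6 holds benzene and an amino alkoxide, with H6 bonded to the metal and H3 bonded to N3, which also carries a methyl group. Geometries and energies were taken from a neural network potential named OrbMol v2. As drawn, C5-H6 and O4-H3 form while Ru6-H6 and N3-H3 break. The step is a transfer of two hydrogens, one from ruthenium and one from nitrogen, to a carbonyl group. At the start and at the end the two drawn molecules form a single complex. C5 carries O4, an aryl ring with methoxy, isopropyl and methyl groups, and a methylene group leading to the sulfide. The aromatic ring on C5 points away from the ring ligand of Ru6, and the opposite arrangement was not computed.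

The forecaster was given the drawing, the kind of step, the method and a note on the starting form, but no number. The forecaster reasoned that the benzene ring and the anionic alkoxide donated strongly to the metal, leaving the hydride rich in electrons and ready to depart, while the metal-bound nitrogen made H3 acidic enough to hydrogen-bond to O4. It expected a concerted outer-sphere transfer through a cyclic arrangement, with hydride moving ahead of proton. It judged that the isopropyl group twisted the carbonyl out of the ring plane, making C5 somewhat more electrophilic but adding crowding, while the methoxy group slightly opposed the electrophilicity and the sulfur-bearing side chain assisted it. It reasoned that turning the aryl ring away from the benzene ligand avoided a clash but gave up any attractive contact between the two rings. It judged that, measured from a hydrogen-bonded gas-phase minimum, the barrier mainly paid for stretching Ru6-H6 and pyramidalising C5, and it expected that cost to be small. From a reactive hydride and a small barrier it inferred an early saddle point for the hydride, with C5-H6 still long and Ru6-H6 only modestly stretched.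

Against those reasons stand the geometry and the energies of the calculation. The hydride still bridges metal and carbon at the saddle point, nearer to carbon, while the proton is on the move. At the transition state C5-H6 measures 1.26 Å, and at the saddle point Ru6-H6 is 1.88 Å. The guess for C5-H6 at the saddle point, 1.60 Å, proved 0.34 Å too long, and the guess for Ru6-H6 in the transition state, 1.73 Å, turned out 0.15 Å too short. At the transition state O4-H3 is 1.47 Å, and at the transition state N3-H3 measures 1.09 Å. At the transition state O4-C5 stands at 1.30 Å, and Ru6-N3 is 2.12 Å in the transition structure. The angle Ru6-H6-C5 measures 151° at the saddle point, and the angle N3-H3-O4 measures 168° at the transition state. Bond lengths at the start and the end are left out, as too few were checked. A stop on the way, at an ion pair in which only the hydride has moved, is not ruled out by this method, and it would mean a second saddle point. OrbMol v2 aims to copy ωB97M-V/def2-TZVPD; a small network trained at this level on similar steps corrected the electronic energies. Electronic energies contain no zero-point energy, while a hydrogen moves in this step. The scale is gas-phase electronic energy, from the starting form. The path to the product passes through a saddle point 13.8 kcal/mol above the start. A single arrangement and conformer of the partners was followed, and a lower one may exist. For the barrier the forecast was 9.0 kcal/mol, 4.8 kcal/mol too low. The end minus the start is 0.9 kcal/mol, too little to call one the lower. The remaining steps of the cycle were left out.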